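Look at the two partners as drawn. In `C=C[N:2]=[N+:5]=[N-:4]` a vinyl group sits on N2, N5 stands in the middle of the nitrogen chain, and N4 is its terminal atom. In `[CH:3]#[C:8]CC(OC)OC` the triple bond stands at the end of the chain: C3 carries a hydrogen, and C8 carries a methylene group, which leads on to a carbon with two methoxy groups.

Here is the step: `C=C[N:2]=[N+:5]=[N-:4].COC(C[C:8]#[CH:3])OC>>C=C[n:2]1[n:5][n:4][cH:3][c:8]1CC(OC)OC`. The step drawn here, read from left to right, is a 1,3-dipolar cycloaddition of an azide to an alkyne. Two bonds form, N2-C8 and N4-C3. Now look at the product, `C=C[n:2]1[n:5][n:4][cH:3][c:8]1CC(OC)OC`: its ring has five atoms. The vinyl group stays on N2, the side chain stays on C8, and the hydrogen stays on C3.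

The saddle point of this step and the minima on both sides were optimised at B3LYP-D3(BJ)/def2-SVP in the gas phase. Every other level you meet here is a single point on those geometries. How high is the barrier? What does each of the other levels give for this one saddle point? And how far does each stand from the geometry's own level?

The setting, unless another is named: electronic energy, B3LYP-D3(BJ)/def2-SVP, the gas phase, with a barrier measured from the separated molecules. The calculation arrives at a barrier of 13.6 kcal/mol at B3LYP-D3(BJ)/def2-SVP in the gas phase, in electronic energy, above the separated molecules. Leave out the dispersion term and you have a barrier of 18.9 kcal/mol at B3LYP/def2-SVP//B3LYP-D3(BJ)/def2-SVP in the gas phase, in electronic energy, above the separated molecules. Change the basis set as well, and the single point carries a barrier of 17.6 kcal/mol at B3LYP/6-31G(d)//B3LYP-D3(BJ)/def2-SVP in the gas phase, in electronic energy, above the separated molecules. Put the dispersion term back on that basis set, and you read a barrier of 12.2 kcal/mol at B3LYP-D3(BJ)/6-31G(d)//B3LYP-D3(BJ)/def2-SVP in the gas phase, in electronic energy, above the separated molecules. What of the remaining two levels? One of them has a barrier of 17.9 kcal/mol at ωB97X-D/def2-SVP//B3LYP-D3(BJ)/def2-SVP in the gas phase, in electronic energy, above the separated molecules. The other has a barrier of 20.2 kcal/mol at M06-2X/6-311+G(d,p)//B3LYP-D3(BJ)/def2-SVP in the gas phase, in electronic energy, above the separated molecules.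

Now the whole step, from one side of the arrow to the other. Take the levels in the same order. The calculation has a -73.1 kcal/mol reaction energy at B3LYP-D3(BJ)/def2-SVP in the gas phase, in electronic energy, between the separate, relaxed molecules of the two sides, then a -66.0 kcal/mol reaction energy at B3LYP/def2-SVP//B3LYP-D3(BJ)/def2-SVP in the gas phase, in electronic energy, between the separate, relaxed molecules of the two sides. Next come a -67.6 kcal/mol reaction energy at B3LYP/6-31G(d)//B3LYP-D3(BJ)/def2-SVP in the gas phase, in electronic energy, between the separate, relaxed molecules of the two sides and a -74.8 kcal/mol reaction energy at B3LYP-D3(BJ)/6-31G(d)//B3LYP-D3(BJ)/def2-SVP in the gas phase, in electronic energy, between the separate, relaxed molecules of the two sides. The remaining two are a -79.8 kcal/mol reaction energy at ωB97X-D/def2-SVP//B3LYP-D3(BJ)/def2-SVP in the gas phase, in electronic energy, between the separate, relaxed molecules of the two sides and a -71.9 kcal/mol reaction energy at M06-2X/6-311+G(d,p)//B3LYP-D3(BJ)/def2-SVP in the gas phase, in electronic energy, between the separate, relaxed molecules of the two sides.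

How far, then, does each barrier stand from the geometry's own level? Start with the dispersion term: at B3LYP-D3(BJ)/def2-SVP, in electronic energy, the D3(BJ) dispersion term lowers the barrier, counted from the separated molecules, by 5.3 kcal/mol. Turn to the other basis set: in electronic energy in the gas phase, the change from B3LYP-D3(BJ)/def2-SVP to B3LYP/6-31G(d)//B3LYP-D3(BJ)/def2-SVP raises the barrier, counted from the separated molecules, by 4.0 kcal/mol (this shift includes the effect of dropping the dispersion correction). Keep the dispersion term on that basis set, and in electronic energy in the gas phase, the change from B3LYP-D3(BJ)/def2-SVP to B3LYP-D3(BJ)/6-31G(d)//B3LYP-D3(BJ)/def2-SVP lowers the barrier, counted from the separated molecules, by 1.4 kcal/mol. For the next level, in electronic energy in the gas phase, the change from B3LYP-D3(BJ)/def2-SVP to ωB97X-D/def2-SVP//B3LYP-D3(BJ)/def2-SVP raises the barrier, counted from the separated molecules, by 4.3 kcal/mol. And for the last one, in electronic energy in the gas phase, the change from B3LYP-D3(BJ)/def2-SVP to M06-2X/6-311+G(d,p)//B3LYP-D3(BJ)/def2-SVP raises the barrier, counted from the separated molecules, by 6.6 kcal/mol.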